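Let us start by drawing what we have on the board: `Fc1ccc([C:3]#[N+:7][O-:5])cc1.FC(F)(F)[C:9]#[CH:4]>>Fc1ccc(-[c:3]2[n:7][o:5][cH:4][c:9]2C(F)(F)F)cc1`. The nitrile oxide `[O-:5][N+:7]#[C:3]c1ccc(F)cc1` carries a fluorophenyl ring on C3, and it stands in both members. The alkyne partner is `[CH:4]#[C:9]C(F)(F)F` in the trifluoromethyl member and `[CH:4]#[C:9]C1CC1` in the cyclopropyl member. One group is changed, and we can point to it: the group on C9. That group sits directly on a reacting atom, for C9 is one end of the new bond C3-C9. Its neighbour C4 carries a hydrogen, and C4 is one end of the other new bond, O5-C4. When these two bonds form, a ring of five atoms closes, and we arrive at the isoxazole `Fc1ccc(-c2nocc2C(F)(F)F)cc1` or at `Fc1ccc(-c2nocc2C2CC2)cc1`.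

What would one say from these drawings alone? The forecaster reasoned that the oxygen of the nitrile oxide would be the electron-rich end and that its carbon would be the electron-poor end. It reasoned that the trifluoromethyl group would pull density toward itself and would leave C4 the most electrophilic site. The cyclopropyl group was thought to act as a weak donor that would push density toward C4. In that member the forecaster expected a mismatch, with an electron-rich oxygen asked to approach an electron-rich carbon. The forecaster concluded that the trifluoromethyl member would have the lower barrier, and it guessed a figure for the gap.

Here the level is ωB97M-V/def2-TZVP//B3LYP-D3(BJ)/def2-SVP in the gas phase, energies are told in electronic energy and a barrier is measured from the separated molecules, save where something else is named. The blind forecast that the trifluoromethyl member would have the lower barrier holds: the barrier in electronic energy above the separated molecules at ωB97M-V/def2-TZVP//B3LYP-D3(BJ)/def2-SVP in the gas phase for the cyclopropyl member, 15.6 kcal/mol, is higher than that for the trifluoromethyl member, 10.5 kcal/mol. As to the size of the gap, the blind forecast of 3.0 kcal/mol for the gap by which the trifluoromethyl member would lie below the other, both barriers taken in electronic energy above the separated molecules at ωB97M-V/def2-TZVP//B3LYP-D3(BJ)/def2-SVP in the gas phase, came out 2.1 kcal/mol too small. Set the two members side by side and the barrier in electronic energy above the separated molecules at ωB97M-V/def2-TZVP//B3LYP-D3(BJ)/def2-SVP in the gas phase of the cyclopropyl member lies 5.1 kcal/mol above that of the trifluoromethyl member.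

Now we go to the two transition states and take the new bonds one at a time. The group stands on C9. The bond to ask about next is C3-C9. C3-C9 at the transition state of the cyclopropyl member, 2.25 Å, is shorter than that bond at the transition state of the trifluoromethyl member, 2.29 Å. Then we move one atom along the alkyne, to C4, and ask the same of O5-C4. O5-C4 at the transition state of the cyclopropyl member, 2.26 Å, is longer than that bond at the transition state of the trifluoromethyl member, 2.20 Å.

How far has each bond come in terms of its order? Bond orders are Wiberg bond orders in the IAO basis, at B3LYP-D3(BJ)/def2-SVP. Member by member, O5-C4 and C3-C9 are about equally far along at the transition state of the trifluoromethyl member, and C3-C9 and O5-C4 are about equally far along at the transition state of the cyclopropyl member. The two members are about the same in the mean share of their change in bond order that the two forming bonds have made and the synchronicity, all at the transition state. For the position along the path, the transition state is early in both members.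

We follow each member on to its product, the isoxazole on the board, where the reaction energy in electronic energy between the separate, relaxed molecules of the two sides at ωB97M-V/def2-TZVP//B3LYP-D3(BJ)/def2-SVP in the gas phase for the cyclopropyl member, -82.6 kcal/mol, is higher than that for the trifluoromethyl member, -88.9 kcal/mol. Finally we come back to the barriers, and the barrier in electronic energy above the separated molecules at B3LYP-D3(BJ)/def2-SVP in the gas phase for the trifluoromethyl member, 6.7 kcal/mol, is lower than that for the cyclopropyl member, 11.8 kcal/mol.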